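Start with the drawing and trust nothing else: `C[C:5]#[N+:7][S-:2].C/[N:6]=[CH:9]/CC(F)F>>C[C:5]1=[N:7][S:2][N:6](C)[C@H:9]1CC(F)F`. Look at the left partner. A methyl group sits on C5, and C5 is drawn with a triple bond to N7. N7 carries the positive formal charge. S2 is bonded to N7 and carries the negative formal charge, with no further group on it. Now the imine. A methyl group sits on N6, and N6 is drawn with a double bond to C9. C9 bears one hydrogen and a methylene group, and that methylene carbon carries a difluoromethyl group, so the two fluorine atoms sit on the carbon next but one to C9. On the right, count the atoms around the ring: C5, N7, S2, N6, C9, and back to C5, a five-membered ring. The methyl groups stay on C5 and N6, and the side chain stays on C9. Two bonds form: C5-C9 and S2-N6. C9-N6 drops to a single bond, and C5-N7 is drawn as a double bond on the right.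

The step drawn here, read from left to right, is a 1,3-dipolar cycloaddition of a nitrile sulfide to an imine. This way round is computed here as a rival to the other one; whether partners of these two kinds take it in an experiment is not said here.

A drawing gives connectivity and formal charges; every energy and distance from here on has to come from the calculation, so the terms need pinning down. Unless something else is named, an energy here is an electronic energy at B3LYP-D3(BJ)/def2-SVP in the gas phase, and a barrier is counted from the complex of the two partners. The charges are IAO charges and the bond orders are of Wiberg's kind, in the IAO basis.

Take the atoms of the two new bonds, C5 with C9 and S2 with N6. How far apart is each pair near the start of the stretch in which the bonds change? At 4% of the stretch of the path in which the bonds change the electronic energy at B3LYP-D3(BJ)/def2-SVP in the gas phase is 9.4 kcal/mol above the complex of the two partners, with C5-C9 at 2.56 Å (bond order 0.06), S2-N6 at 2.86 Å (0.06).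

Position and height are separate questions. Where does the transition state lie? The transition state lies at 39% of the stretch of the path in which the bonds change. And how high does it stand? The calculation finds a barrier in electronic energy above the complex of the two partners at B3LYP-D3(BJ)/def2-SVP in the gas phase that comes to 16.9 kcal/mol, and right beside it a barrier in electronic energy above the complex of the two partners at ωB97M-V/def2-TZVP//B3LYP-D3(BJ)/def2-SVP in the gas phase that comes to 20.5 kcal/mol. How far have the bond changes come at that point? Judged by how far the bond changes have come at the transition state, 34% on average (under 40% early, over 60% late), the transition state is early; the per cent of the stretch says where it lies on the way, which is another measure. The path runs in one stage.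

Back to C5-C9 and S2-N6. What has become of each pair at the close of the stretch? At 100% of the stretch of the path in which the bonds change the electronic energy at B3LYP-D3(BJ)/def2-SVP in the gas phase is 15.3 kcal/mol below the complex of the two partners, with C5-C9 at 1.55 Å (bond order 0.94), S2-N6 at 1.97 Å (0.85). At 100% of that stretch the path is not yet at its end: the energy there lies 7.6 kcal/mol above the minimum at the product end of the path. The calculation gives a -22.9 kcal/mol reaction energy in electronic energy between the minima at the two ends of the path at B3LYP-D3(BJ)/def2-SVP in the gas phase. On the same geometries the more reliable ωB97M-V/def2-TZVP gives this step a reaction energy of -33.2 kcal/mol.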